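Could you walk me through this reaction, bond by bond: `CO[C@@H]1[C@@H](C#N)[C@H:4]2[N:1]=[N:6][C@:9]1(C)[N:8]=[N:2]2>>CO[C@@H]1[C@@H](C#N)[CH:4]=[N:1][N:6]=[C:9]1C.[N:2]#[N:8]`?

Gladly, and we begin with the drawing alone. C4 and C9 are the two bridgeheads of the bicycle. C9 carries a methyl group, and its neighbour in the carbon bridge carries a methoxy group. C4 carries a hydrogen, and its neighbour in that same bridge carries a cyano group. Three bridges of two atoms each join C4 to C9: the carbon bridge with those two substituents, the bridge made of N1 and N6, and the bridge made of N2 and N8. N1 and N2 are bonded to C4, while N6 and N8 are bonded to C9. Each nitrogen bridge is drawn with a double bond.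

Now compare the two sides of the arrow. The product side has a single ring of six atoms and a separate molecule of dinitrogen. C4 keeps its hydrogen and C9 its methyl group, and the cyano and methoxy groups stay on their carbons. As drawn, from left to right, this step is a retro-Diels-Alder loss of dinitrogen from the bicyclic adduct of an azine and an alkene. C9-N8 and N2-C4 break. C9-N6 and C4-N1 rise to double bonds, N1-N6 drops to a single bond, and N8-N2 rises to a triple bond.

What remains open is the path itself, and two conventions come in here. Bond orders are Wiberg bond orders in the IAO basis. Also, what follows is electronic energy at B3LYP-D3(BJ)/def2-SVP in the gas phase wherever nothing else is named, with each barrier counted from the minimum at the reactant end of the path.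

Take C9-N8 and N2-C4: 2% into the stretch of the path in which the bonds change, the electronic energy at B3LYP-D3(BJ)/def2-SVP in the gas phase stands at 1.7 kcal/mol above the minimum at the reactant end of the path; C9-N8 is 1.54 Å long (bond order 0.89), N2-C4 is 1.53 Å long (0.91).

Where does the transition state lie? The transition state comes at 29% of the stretch of the path in which the bonds change.

How high is that climb? The calculation assigns it a barrier above the minimum at the reactant end of the path, in electronic energy at B3LYP-D3(BJ)/def2-SVP in the gas phase that comes to 8.9 kcal/mol. Beside it stands a barrier above the minimum at the reactant end of the path, in electronic energy at ωB97M-V/def2-TZVP//B3LYP-D3(BJ)/def2-SVP in the gas phase that comes to 11.8 kcal/mol.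

How far have C9-N8 and N2-C4 come at that saddle point? At the transition state the two breaking bonds stand, on average, at 41% of their change in bond order; under 40% counts as early and over 60% as late, so it is central; the per cent of the stretch measures something else, the place on the way.

Do C9-N8 and N2-C4 change together or one after the other? Along the path C9-N8 and N2-C4 change together. For each bond on its own, C9-N8 has made half of its change by 34% of the stretch of the path in which the bonds change, and N2-C4 has made half of its change by 35% of that stretch. The path runs in one stage.

Look again at C9-N8 and N2-C4: 76% into the stretch of the path in which the bonds change, the electronic energy at B3LYP-D3(BJ)/def2-SVP in the gas phase stands at 11.5 kcal/mol below the minimum at the reactant end of the path; C9-N8 is 2.26 Å long (bond order 0.10), N2-C4 is 2.28 Å long (0.11).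

From the point at 76% of that stretch the energy has 25.4 kcal/mol yet to fall to the minimum at the product end of the path. For the whole step the calculation finds a reaction energy of -36.9 kcal/mol between the minima at the two ends of the path, in electronic energy at B3LYP-D3(BJ)/def2-SVP in the gas phase.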